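Notes from the drawing, starting with what sits on the reacting atoms: `c1ccc([C:3]2=[CH:10][C:1](=[O:2])[C:6](=[O:9])[O:5]2)c(C2CC2)c1>>c1ccc([C:3]([CH:10]=[C:1]=[O:2])=[O:5])c(C2CC2)c1.[C-:6]#[O+:9]`.

As drawn, from left to right, this step is a loss of carbon monoxide from a furan-2,3-dione to an alpha-oxoketene.

The ring of the reactant has five atoms, in the order C3, C10, C1, C6, O5, and O5 links C6 back to C3. C3 carries a benzene ring, and that benzene ring has a cyclopropyl group on the carbon next to the point of attachment. C10 carries one hydrogen and is drawn double to C3. C1 is a ketone carbon with O2 on it. C6 is the neighbouring carbonyl carbon, with O9 on it; it is bonded to C1 on one side and to the ring oxygen O5 on the other, and C6 with O5 makes up a cyclic ester.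

Two bonds break, O5-C6 and C6-C1, and both are bonds of C6: this carbon leaves with O9 as carbon monoxide, and the ring is gone. C6-O9 is drawn double in the reactant and triple in the carbon monoxide. In the organic product O5-C3 rises to a double bond, which makes O5 a ketone oxygen on C3. C10-C3 drops to a single bond. C1-C10 rises to a double bond, and C10, C1 and O2 make up the ketene, with the hydrogen on C10 and the ketone carbon C3 as its neighbour.

A solvent model enters by single points alone, on the geometries optimised in the gas phase; as its zero a barrier has the reactant at its lowest located minimum; every barrier here is an electronic energy at B3LYP-D3(BJ)/def2-SVP. For this step the calculation gives a barrier of 29.5 kcal/mol in the gas phase and of 31.3 kcal/mol in a conductor-like polarizable continuum model of toluene: a change of +1.8 kcal/mol. Across the 368 steps counted in this class, the median shift of the barrier is +1.7 kcal/mol; eight of ten lie between +0.9 kcal/mol and +2.0 kcal/mol; this step is one of the counted; it lies within that span. Turning to a further step of this class, the barrier in the gas phase plus 1.7 kcal/mol serves as the estimate of the one in the conductor-like model of toluene, plus or minus 0.8 kcal/mol (so far does the span reach from its median); no error of a continuum model is in that margin, only the spread of the shift. For the step at hand, 29.5 kcal/mol plus 1.7 kcal/mol gives 31.2 kcal/mol; computed in the conductor-like model of toluene, the barrier is 31.3 kcal/mol, a distance of 0.1 kcal/mol, inside the margin; the barrier in the gas phase, left as it is, lies 1.8 kcal/mol from the value computed in the conductor-like model of toluene.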